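Two bonds have to be made in `CC(C)/[CH:5]=[S+:1]/[O-:7].C/[CH:9]=[CH:6]\C(F)(F)F>>CC(C)[C@H:5]1[S:1][O:7][C@@H:6](C(F)(F)F)[C@H:9]1C`: C5-C9 and O7-C6. Two more have to give up their double bonds. C5-S1 drops to a single bond. C9-C6 drops to a single bond. S1-O7 is drawn single on both sides.

I read the partners next. In `CC(C)/[CH:5]=[S+:1]/[O-:7]`, C5 carries the isopropyl group and one hydrogen, and it is double-bonded to S1. S1 holds the formal plus charge. O7 holds the formal minus charge and is bonded to S1 alone. In `C/[CH:9]=[CH:6]\C(F)(F)F`, C9 carries the methyl group and C6 carries the trifluoromethyl group. Each of them also has one hydrogen.

So C5 has to meet C9, and O7 has to meet C6. I check that map against `CC(C)[C@H:5]1[S:1][O:7][C@@H:6](C(F)(F)F)[C@H:9]1C`. The ring there runs C5, S1, O7, C6, C9 and back to C5. That is a ring of five atoms, with sulfur and oxygen side by side. C9 ends bonded to C5 and C6. C6 ends bonded to C9 and O7. S1 ends bonded to C5 and O7 alone. The product as drawn carries no formal charges. The map stands, and I commit to it.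

As drawn, from left to right, this step is a 1,3-dipolar cycloaddition of a sulfine (a thiocarbonyl oxide) to an alkene.

I take the endo path, where the reacting atoms form a ring of five atoms, and I walk it from the reactant end. I fix my terms now. Unless something else is named, an energy here is an electronic energy at B3LYP-D3(BJ)/def2-SVP in the gas phase, and a barrier is counted from the complex of the two partners. Charges are IAO charges and bond orders are Wiberg bond orders in the IAO basis.

I look at C5 and C9, then at O7 and C6. At 3% of the stretch of the path in which the bonds change the electronic energy at B3LYP-D3(BJ)/def2-SVP in the gas phase is 6.1 kcal/mol above the complex of the two partners, with C5-C9 at 2.68 Å (bond order 0.06), O7-C6 at 2.55 Å (0.06).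

Where does the transition state lie? The transition state comes at 48% of the stretch of the path in which the bonds change.

I read the same four atoms again. At 48% of the stretch of the path in which the bonds change the electronic energy at B3LYP-D3(BJ)/def2-SVP in the gas phase is 15.2 kcal/mol above the complex of the two partners, with C5-C9 at 2.21 Å (bond order 0.40), O7-C6 at 2.12 Å (0.33).

The point at 48% of that stretch is not the path's end: its energy stands 47.8 kcal/mol above the minimum at the product end of the path. The step as a whole comes to a -32.6 kcal/mol reaction energy in electronic energy between the minima at the two ends of the path at B3LYP-D3(BJ)/def2-SVP in the gas phase.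

How high is the climb? The calculation gives a 15.2 kcal/mol barrier in electronic energy above the complex of the two partners at B3LYP-D3(BJ)/def2-SVP in the gas phase. Beside it stands a 24.3 kcal/mol barrier in electronic energy above the complex of the two partners at ωB97M-V/def2-TZVP//B3LYP-D3(BJ)/def2-SVP in the gas phase.

How far have the bonds come? Judged by how far the bond changes have come, the transition state is early.

Do the bonds change together or one after the other? Along the path the bonds change in one stage. I take each new bond on its own. C5-C9 reaches half of its change at 55% of the stretch of the path in which the bonds change, and O7-C6 reaches half of its change at 60% of that stretch. The def2-SVP basis is too small for the bonds of oxidised sulfur. On the same geometries the more reliable ωB97M-V/def2-TZVP gives this step a reaction energy of -26.8 kcal/mol.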